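`C[B:6](C)[CH2:1][C:3](C)=[O:2]>>C[B:6](C)[O:2][C:3](C)=[CH2:1]`

`COc1ccc([C:3](=[O:2])[CH2:1][B:6](C)C)cc1>>COc1ccc([C:3]([O:2][B:6](C)C)=[CH2:1])cc1`

Read from left to right, both reactions drawn here are of one class: each is a 1,3-shift of boron from carbon to oxygen in an alpha-boryl ketone.

Same in both: a ketone whose carbonyl carbon C3 is double-bonded to O2 and single-bonded to the methylene carbon C1, with C1 carrying a dimethylboryl group through boron B6. The two methyl groups on B6 stay on it throughout. Boron changes partner: B6-O2 forms and B6-C1 breaks. In the same step, C1-C3 rises to a double bond and C3-O2 drops to a single bond.

The methyl member has a plain methyl group on C3. The 4-methoxyphenyl member has a benzene ring there, joined to C3 through one ring carbon, with a methoxy group on the ring carbon para to that junction. That group on C3 is the one change between the members. Note where it sits: right on the atom shared by the two bonds that change order. C3 keeps its three neighbours, namely C1, O2 and the varied group, which puts that group next to both atoms that trade boron.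

Each product is a boron enolate, a terminal alkene whose inner carbon C3 bears the oxygen-boron link and the varied group.

Which barrier is the lower is said only for gaps over 1.0 kcal/mol; for either member a barrier is the height above the reactant at its lowest located minimum; no structure is optimised anew for the other kind of energy: geometries and harmonic frequencies are those of B3LYP-D3(BJ)/def2-SVP; the barriers are given at B3LYP-D3(BJ)/def2-SVP, in the gas phase, all of them; 298.15 K and 1 atm, ideal gas, are the conditions of the free energies.

For the methyl member the barrier in electronic energy is 9.7 kcal/mol, for the 4-methoxyphenyl member it is 8.3 kcal/mol; the 4-methoxyphenyl member's is the lower by 1.4 kcal/mol.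

The methyl member comes to a barrier of 11.1 kcal/mol in free energy, the 4-methoxyphenyl member to one of 10.3 kcal/mol: 0.8 kcal/mol apart, and so too close to call.

The methyl member's barrier moves by +1.4 kcal/mol from electronic energy to free energy, the 4-methoxyphenyl member's by +2.0 kcal/mol; the gap between the two, counted as the 4-methoxyphenyl member's barrier less the methyl member's, changes from -1.4 kcal/mol to -0.8 kcal/mol, by 0.6 kcal/mol.

Taking the counted pairs of the class together, 30 pairs of 35 reactions, by size, the median move is 1.4 kcal/mol for a barrier and 1.0 kcal/mol for a gap, and eight gaps of ten move by 2.0 kcal/mol or less; of the 23 pairs whose gap is called in electronic energy, the order in free energy is the same in 19, the reverse in none and too close to call in 4; the class's count takes in this pair too.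

When a further pair of the class is taken up, take the gap in electronic energy as the estimate of the gap in free energy, usually to within 2.0 kcal/mol; a single barrier moves further, though by less than twice as much: 1.4 kcal/mol in the median against 1.0 kcal/mol; what is counted is what the change of the kind of energy does to a pair's gap, not the error of the harmonic treatment.

For this pair the gap's move is 0.6 kcal/mol: within the 2.0 kcal/mol that covers eight cases of ten; the pair's order, called in electronic energy, comes too close to call in free energy.

How often such an estimate holds was counted on some computed cases of the class; for further cases it may hold less often.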